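Take nothing on trust; begin with what the drawing itself can vouch for. The reaction under inspection is `Fc1cccc([N:9]=[N+:7]=[N-:3])c1.C[C:4](C)=[CH:6]OC(F)(F)F>>C[C:4]1(C)[N:3]=[N:7][N:9](c2cccc(F)c2)[C@@H:6]1OC(F)(F)F`. Read the azide from its aryl end. N9 carries a benzene ring with a fluorine meta to the azide, N7 stands between N9 and N3 with only those two nitrogens as neighbours, and N3 is a bare chain end with no substituent at all. Now the alkene, whose two carbons are plainly different. C4 holds two methyl groups and no hydrogen. C6 holds one hydrogen and the oxygen of the trifluoromethoxy group.

Which atoms must meet? The product drawing tells us: N9 is joined to C6 and N3 to C4, so two bonds form. N9-C6 links the nitrogen bearing the aryl ring to the carbon bearing the oxygen. N3-C4 links the bare nitrogen end to the carbon with the two methyl groups. The drawing also demands that C6-C4 drops to a single bond and that N9-N7 drops to a single bond. The product, as drawn, holds a ring of five atoms. The step drawn here, read from left to right, is a 1,3-dipolar cycloaddition of an azide to an alkene.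

A drawing carries no energies and no distances, and a sceptic wants the terms of any figure pinned down at the outset: what follows is electronic energy at B3LYP-D3(BJ)/def2-SVP in the gas phase, with each barrier counted from the complex of the two partners, wherever nothing else is named. By bond order is meant the Wiberg bond order in the IAO basis.

Where, then, does the transition state lie? The transition state is reached at 39% of the stretch of the path in which the bonds change. The atoms to inspect there are N9 and C6, and N3 and C4. How far apart does each pair stand, and what is the energy? At 39% of the stretch of the path in which the bonds change, the electronic energy at B3LYP-D3(BJ)/def2-SVP in the gas phase is 23.6 kcal/mol above the complex of the two partners, with N9-C6 at 2.19 Å (bond order 0.30), N3-C4 at 2.09 Å (0.37).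

How high is the barrier at each of the two levels? The climb comes out as a barrier of 23.6 kcal/mol above the complex of the two partners, in electronic energy at B3LYP-D3(BJ)/def2-SVP in the gas phase. Right beside it stands a barrier of 27.7 kcal/mol above the complex of the two partners, in electronic energy at ωB97M-V/def2-TZVP//B3LYP-D3(BJ)/def2-SVP in the gas phase.

Does that make the transition state early or late? Judged by how far the bond changes have come at the transition state, 34% on average (under 40% early, over 60% late), the transition state is early; the per cent of the stretch says where it lies on the way, which is another measure. The path runs in one stage.

Past the transition state, the bonds to check are N9-C6 and N3-C4. What do they measure now? At 77% of the stretch of the path in which the bonds change, the electronic energy at B3LYP-D3(BJ)/def2-SVP in the gas phase is 6.1 kcal/mol above the complex of the two partners, with N9-C6 at 1.82 Å (bond order 0.72), N3-C4 at 1.67 Å (0.83). The point at 77% of that stretch is not the path's end: its energy stands 28.6 kcal/mol above the minimum at the product end of the path. The step has a reaction energy of -22.5 kcal/mol between the minima at the two ends of the path, in electronic energy at B3LYP-D3(BJ)/def2-SVP in the gas phase.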